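`C[C:5]1([N+:7](C)(C)[O-:6])CC[CH2:3]1`

Two groups sit on C5 of the drawn reactant, a methyl group and the nitrogen N7 of an amine oxide: `C[C:5]1([N+:7](C)(C)[O-:6])CC[CH2:3]1>>C[C:5]1=[CH:3]CC1.C[N:7](C)[OH:6]`. The ring is four-membered. N7 carries two further methyl groups and the oxygen O6, with a formal plus on nitrogen and a formal minus on oxygen. C3 is the ring neighbour of C5, and it bears the hydrogen H3. Drawn to change are these bonds: H3-O6 forms, H3-C3 breaks and C5-N7 breaks, while C3-C5 gains double-bond character. The products are a cyclobutene that keeps the group from C5 and the hydroxylamine `CN(C)O`.

The one change replaces the methyl group on C5 by a cyclopropyl group, giving `C[N+:7](C)([O-:6])[C:5]1(C2CC2)CC[CH2:3]1`. The varied group stands directly on an atom that loses its bond to nitrogen, and C3 is its next ring neighbour among the reacting atoms.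

What should this do to the barrier? The forecaster reasoned that C5 would take on positive character at the transition state. A cyclopropyl group on such a centre should stabilize that character through its bent ring bonds, and it should stabilize the emerging double bond too. The forecaster expected weaker help from a methyl group. The forecaster concluded that the cyclopropyl member should have the lower barrier. The forecaster judged that the charge at C5 would stay limited, and it reasoned that the gap between the members should stay limited too.

The setting, unless another is named: electronic energy, ωB97M-V/def2-TZVP//B3LYP-D3(BJ)/def2-SVP, the gas phase, with a barrier measured from the reactant at its lowest located minimum. The blind forecast that the cyclopropyl member would have the lower barrier holds: the barrier in electronic energy above the reactant at its lowest located minimum at ωB97M-V/def2-TZVP//B3LYP-D3(BJ)/def2-SVP in the gas phase for the cyclopropyl member, 32.1 kcal/mol, is lower than that for the methyl member, 33.6 kcal/mol. As a difference, the barrier in electronic energy above the reactant at its lowest located minimum at ωB97M-V/def2-TZVP//B3LYP-D3(BJ)/def2-SVP in the gas phase of the cyclopropyl member lies 1.5 kcal/mol below that of the methyl member. The blind forecast of 2.0 kcal/mol for the gap by which the cyclopropyl member would lie below the other, both barriers taken in electronic energy above the reactant at its lowest located minimum at ωB97M-V/def2-TZVP//B3LYP-D3(BJ)/def2-SVP in the gas phase, came out 0.5 kcal/mol too large, which counts as a hit.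

How do the two transition states look? By bond order is meant the Wiberg bond order in the IAO basis, by charge the IAO charge, at B3LYP-D3(BJ)/def2-SVP. The changed group stands on C5. The bond to ask about there is C5-N7, and then the two bonds to H3 and the charges on the reacting atoms. Across these atoms, the two members are about the same in the H3-O6 distance, the H3-C3 distance, the C5-N7 distance, the charge on H3, the charge on C3, the charge on C5, the charge on N7 and the charge on O6, all at the transition state.

Next, the hydrogen on its way from C3 to O6. H3-C3 and H3-O6 are about equally far along at the transition state of the methyl member, and at the transition state of the cyclopropyl member, H3-C3 and H3-O6 are about equally far along. For the place of the saddle point on the path, the transition state is central in both members.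

Where does the step end? The reaction energy in electronic energy between the separate, relaxed molecules of the two sides at ωB97M-V/def2-TZVP//B3LYP-D3(BJ)/def2-SVP in the gas phase for the methyl member, 11.9 kcal/mol, and that for the cyclopropyl member, 12.4 kcal/mol, are about the same.

And how do the barriers read at the level of the geometries? The barrier in electronic energy above the reactant at its lowest located minimum at B3LYP-D3(BJ)/def2-SVP in the gas phase for the cyclopropyl member, 22.0 kcal/mol, is lower than that for the methyl member, 23.5 kcal/mol.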